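`COC(=O)[C:2]1=[CH:6][CH:3]=[CH:9]C1.C[N:7]=[CH2:5]>>COC(=O)[C@:2]12C[C@H:9]([CH:3]=[CH:6]1)[CH2:5][N:7]2C`

`CC[C:2]1=[CH:6][CH:3]=[CH:9]C1.C[N:7]=[CH2:5]>>CC[C@:2]12C[C@H:9]([CH:3]=[CH:6]1)[CH2:5][N:7]2C`

The pair shown is made of two reactions of a single class: from left to right as drawn, a hetero-Diels-Alder reaction of a diene with a heterodienophile each time.

Both reactions have on their left-hand side the same imine, with a methyl group on N7 and a double bond between C5 and N7. Beside it stands a cyclopentadiene ring in which C2 is double-bonded to C6 and C3 to C9, with a ring methylene linking C9 to C2. On the right-hand side of each reaction stands one bicyclic molecule. Two bonds form, C9-C5 and C2-N7, and they close a six-membered ring of C2, C6, C3, C9, C5 and N7, which the methylene bridges between C2 and C9. C3-C6 rises to a double bond. C9-C3, C6-C2 and C5-N7 each drop to a single bond.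

The one group that is changed stands on C2: the methoxycarbonyl group in the methoxycarbonyl member, the ethyl group in the ethyl member, each attached through a carbon atom. On the left-hand side C2 is a ring carbon of the double bond to C6. On the right-hand side C2 is a bridgehead bonded to N7, C6 and the methylene, and it carries the group there. The group therefore stands directly on an atom whose bonds change, on both sides. C9, the atom of the other new bond, is linked to C2 through the ring methylene.

A reaction energy is, for both members, the difference between the separate, relaxed molecules of the two sides, left-hand side subtracted from right-hand side; the level B3LYP-D3(BJ)/def2-SVP and the gas phase are common to the four reaction energies; two reaction energies within 1.0 kcal/mol of each other are too close to call; otherwise the more negative one is named as the lower; the structures of reactants and products were optimised once, at B3LYP-D3(BJ)/def2-SVP, and their harmonic frequencies come from that level too; free energy is meant at 298.15 K, with each molecule as an ideal gas at 1 atm; two molecules end as one in both reactions: translation and rotation are given up for vibration, a loss of entropy that the free energy counts and the electronic energy does not.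

The methoxycarbonyl member has a reaction energy of -13.5 kcal/mol in electronic energy, the ethyl member one of -19.4 kcal/mol; the difference comes to 5.9 kcal/mol, and the lower value belongs to the ethyl member.

In free energy, 4.7 kcal/mol is computed as the reaction energy of the methoxycarbonyl member, -0.5 kcal/mol as that of the ethyl member; the difference comes to 5.2 kcal/mol, and the lower value belongs to the ethyl member.

On paper, the ethyl member's reaction forwards and the methoxycarbonyl member's backwards add up to an exchange, whose energy is the ethyl member's reaction energy less the methoxycarbonyl member's.

The step from electronic energy to free energy changes the reaction energy of the methoxycarbonyl member by +18.2 kcal/mol and that of the ethyl member by +18.9 kcal/mol; the difference was -5.9 kcal/mol and becomes -5.2 kcal/mol: a change of 0.7 kcal/mol.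

For 479 pairs from 470 reactions of the class, signs aside, the median is 18.9 kcal/mol for a reaction energy's shift and 0.3 kcal/mol for a difference's change, and 0.7 kcal/mol bounds the change in eight pairs out of ten; a lower member is named in electronic energy in 337 pairs; in free energy that member stays lower in 317, gives way in none, and the call is too close in 20; this pair is part of that count.

If a further pair from the class is to be judged, take the difference as it stands in electronic energy and use that value in free energy: eight pairs out of ten stay within 0.7 kcal/mol; the ranking is kept in 317 of 337 ranked pairs; for a single reaction energy the median shift is 18.9 kcal/mol, two times the difference's 0.3 kcal/mol or more; the counts compare one setting with the other and give no verdict on the harmonic treatment.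

Carried over unchanged, this pair's difference would be off by 0.7 kcal/mol, within the 0.7 kcal/mol allowed; and the ethyl member keeps the lower reaction energy from electronic energy to free energy.

How often such an estimate holds was counted on some computed cases of the class; for further cases it may hold less often.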